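Notes on this step: `c1c(cccc1N/C(N(C)[C:7](=[O:5])[O:8][C:6]([CH3:4])(C)C)=C\[N+]([O-])=O)-c1csc(n1)N=C(N)N>>C(=C(\N(C)[C:7](=[O:8])[OH:5])Nc1cccc(-c2csc(N=C(N)N)n2)c1)/[N+]([O-])=O.[C:6](C)(C)=[CH2:4]`.

The forecaster pictured the carbonyl oxygen reaching back for a methyl hydrogen while the bond to the tertiary carbon broke. It expected much ion-pair character at the transition state. The forecaster reasoned that the tertiary carbon could carry positive charge because its two other methyl groups would stabilise it. The forecaster argued that the departing carbamate could carry the negative charge. The result should look something like a tert-butyl cation held against a carbamate anion.

For the barrier, the forecaster turned to the nitrogen. It judged that the nitrogen lone pair would make the carbonyl oxygen a better base. The forecaster reasoned that the nitroenamine carbon would pull electron density from that nitrogen. It argued that this would stabilise the departing fragment. Both effects should put the barrier a little below that of a simple tert-butyl ester. The forecaster argued that charge separation would be costly in the gas phase, so high temperature should be needed.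

For the geometry, the forecaster expected O8-C6 to stretch well ahead of the hydrogen transfer. It expected that bond to be heavily elongated at the saddle point. C4-H4 should be only moderately stretched. The forecaster reasoned that the basic oxygen would be a strong acceptor and that the methyl hydrogen would be acidic.

The drawing shows a loss of isobutene from a tert-butyl carbamate. Read off the drawing, O5-H4 forms, O8-C6 breaks and C4-H4 breaks. C7-O5 becomes single, C7-O8 rises to a double bond, and C6-C4 rises to a double bond.

OrbMol v2 (a neural network potential) yielded the coordinates and energies. The potential was fitted to ωB97M-V/def2-TZVPD. A small network taught on like steps at the potential's target DFT level adjusted the electronic energies and left the geometries unchanged. Note for later: energies are gas-phase electronic energy, measured from the path's first minimum.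

Height of the step comes next. The calculation puts a barrier of 40.0 kcal/mol on it. The blind forecast of 39.0 kcal/mol for the barrier proved 1.0 kcal/mol too low. Left to right, the step carries a 14.0 kcal/mol reaction energy, between the two end minima, where the products remain together as one complex. The path was traced from a single starting conformer.

Now the bonds. For the record, bond orders are of Wiberg's kind, by GFN2-xTB. The three bonds drawn as forming or breaking carry a bond order of 0.26 for O5-H4 in the transition structure, a bond order of 0.13 for O8-C6 and a bond order of 0.55 for C4-H4. Around C7, the optimised structure has a bond order of 1.34 for C7-O5 and a bond order of 1.50 for C7-O8. On the alkene side sits a bond order of 1.37 for C6-C4.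

Then the lengths, with H4 and its new partner O5: the saddle point shows an O5-H4 length of 1.45 Å at the saddle, and the product shows an O5-H4 separation of 0.98 Å at the end of the path.

The bond to the tertiary carbon: the reactant has O8-C6 measuring 1.47 Å at the path's start, and the saddle point has O8-C6 at 2.31 Å at the transition state. The guess of 2.30 Å for O8-C6 turned out 0.01 Å too short.

Last, the methyl carbon and its hydrogen: the reactant has C4-H4 at 1.09 Å at the reactant end, and the saddle point has C4-H4 of length 1.24 Å at the transition state. The forecast of 1.27 Å for C4-H4 turned out 0.03 Å too long. Electronic energies hold no zero-point energy, and a hydrogen moves in this step.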